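`C1CC[S:4]CC1.C[CH2:1][F:6]`

Start with what sits where in the drawing. S4 has a methylene group on each side, and both belong to its ring. C1 is a methylene carbon too; it carries a methyl group and the fluorine F6. Here is the step you are going to follow: `C1CC[S:4]CC1.C[CH2:1][F:6]>>C[CH2:1][S+:4]1CCCCC1.[F-:6]`. The step drawn here, read from left to right, is a bimolecular alkylation of a sulfide by an alkyl halide to a sulfonium salt. Two bonds change: S4-C1 forms and C1-F6 breaks. The right-hand side shows S4 with a positive charge and F6 as fluoride.

What would you make of this with only the structures in front of you? The forecaster pictured S4 attacking C1 from the side opposite F6. The forecaster reasoned that the path would run in one stage through a single transition state. It judged fluoride a poor leaving group at carbon. The forecaster argued that charge would separate from two neutral partners and that the ion pair would lie uphill of the complex. A late transition state should then be the result. The forecaster expected S4-C1 to change before C1-F6 because fluoride would be reluctant to leave. It guessed the height of the barrier from that reluctant leaving group and from the sulfide as a soft nucleophile.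

Now follow the path itself. Barriers are counted from the complex of the two partners; unless something else is named they are given in electronic energy, in a conductor-like polarizable continuum model of acetonitrile, at B3LYP-D3(BJ)/ma-def2-SVP (with p functions on hydrogen); the geometries were optimised in that medium too. For the bonds, by bond order is meant the Wiberg bond order in the IAO basis, by charge the IAO charge.

Keep your eyes on C1 and its two bonds, S4-C1 and C1-F6. At 1% of the stretch of the path in which the bonds change the electronic energy at B3LYP-D3(BJ)/ma-def2-SVP (with p functions on hydrogen) in a conductor-like polarizable continuum model of acetonitrile is 10.2 kcal/mol above the complex of the two partners, with S4-C1 at 2.81 Å (bond order 0.05), C1-F6 at 1.47 Å (0.79).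

How many stages does the path have? The blind forecast that the path would run in one stage holds: the path has a single stage.

Where does the transition state lie? The transition state comes at 54% of the stretch of the path in which the bonds change. The blind forecast that the transition state would be late does not hold: judged by how far the bond changes have come at the transition state, 58% on average (under 40% early, over 60% late), the transition state is central; the per cent of the stretch says where it lies on the way, which is another measure.

Now return to S4-C1 and C1-F6. At 54% of the stretch of the path in which the bonds change the electronic energy at B3LYP-D3(BJ)/ma-def2-SVP (with p functions on hydrogen) in a conductor-like polarizable continuum model of acetonitrile is 29.3 kcal/mol above the complex of the two partners, with S4-C1 at 2.36 Å (bond order 0.48), C1-F6 at 2.02 Å (0.30). At 54% of that stretch the path is not yet at its end: the energy there lies 21.6 kcal/mol above the minimum at the product end of the path. In the calculation the path carries a 7.7 kcal/mol reaction energy in electronic energy between the minima at the two ends of the path at B3LYP-D3(BJ)/ma-def2-SVP (with p functions on hydrogen) in a conductor-like polarizable continuum model of acetonitrile.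

How high is the barrier? The calculation gives a barrier of 36.5 kcal/mol in electronic energy above the complex of the two partners at ωB97M-V/def2-TZVP//B3LYP-D3(BJ)/ma-def2-SVP (with p functions on hydrogen) in a conductor-like polarizable continuum model of acetonitrile. Beside it stands a barrier of 29.3 kcal/mol in electronic energy above the complex of the two partners at B3LYP-D3(BJ)/ma-def2-SVP (with p functions on hydrogen) in a conductor-like polarizable continuum model of acetonitrile. The blind forecast of 30.0 kcal/mol for the barrier in electronic energy above the complex of the two partners at B3LYP-D3(BJ)/ma-def2-SVP (with p functions on hydrogen) in a conductor-like polarizable continuum model of acetonitrile was 0.7 kcal/mol too high, which counts as a hit.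

Do the two bonds change together or one after the other? The blind forecast that S4-C1 would change before C1-F6 along the path has the numbers leaning against it: at the transition state they put C1-F6 ahead, though not by enough on every measure for a firm call.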